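`N[CH:3]1C[C:8]1(N)[OH:4].[NH:1]=[CH2:2]`

The ring in which the bonds change has six atoms at the saddle point, C3, C8, O4, H4, N1 and C2, and the reaction as drawn is `N[CH:3]1C[C:8]1(N)[OH:4].[NH:1]=[CH2:2]>>N[CH:3](C[C:8](N)=[O:4])[CH2:2][NH2:1]`. This step is classed by the bonds that change in it: a carbon-carbon bond forms, a hydrogen-nitrogen bond forms, a carbon-carbon bond breaks, a hydrogen-oxygen bond breaks, a carbon-oxygen single bond becomes a double bond and a carbon-nitrogen double bond becomes a single bond; the other members are steps that start from two molecules, taken from a public data set and computed anew, that share this pattern. The sorting looks at the changing bonds and at which of them share an atom, at nothing beyond in the molecules; the members hold up to 10 non-hydrogen atoms.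

Note to self on the drawing. One molecule, `N[CH:3]1C[C:8]1(N)[OH:4]`, is a cyclopropane whose three ring carbons are C3, C8 and an unlabelled methylene carbon. C3 and C8 are direct neighbours in that ring, and each carries an amino group. C8 also carries the hydroxyl group O4-H4, and C3 carries one hydrogen. The partner, `[CH2:2]=[NH:1]`, is methanimine: C2 is a methylene end, double-bonded to N1, and N1 bears one hydrogen. On the oxygen side, O4-H4 breaks, N1-H4 forms with that same hydrogen, and C8-O4 rises to a double bond. On the carbon side, C3-C8 breaks, which opens the three-membered ring, C3-C2 forms, and C2-N1 drops to a single bond. The product, `[NH2:1][CH2:2][CH:3](N)C[C:8](N)=[O:4]`, is an open chain: C8 is now an amide carbon, and C3 bears C2, whose N1 is an amino group with two hydrogens.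

Both barriers count from the separated molecules, at B3LYP-D3(BJ)/def2-SVP, with geometries and harmonic frequencies of that level, as ideal gases at 298.15 K and 1 atm each; in this class two molecules meet at the saddle point. To the electronic barrier are added the changes in zero-point energy and thermal enthalpy and the entropy term, which is minus the temperature times the change in entropy. +9.6 kcal/mol: that is the correction of this step, whose barrier is 17.3 kcal/mol in electronic energy and 26.9 kcal/mol in free energy. Two molecules become one unit at the saddle point, so free motion turns into vibration: the entropy term alone comes to +11.8 kcal/mol. In the 129 steps counted for this class the median correction is +11.1 kcal/mol, four in five from +9.9 kcal/mol to +12.4 kcal/mol; this step's correction lies under that range. To estimate a further step of this class, add 11.1 kcal/mol to its electronic barrier and expect to be within 1.3 kcal/mol, as for at least four in five counted steps. Here: 28.4 kcal/mol by the sum, 26.9 kcal/mol by the calculation: 1.5 kcal/mol apart, outside the margin. B3LYP-D3(BJ)/def2-SVP puts this step's electronic barrier too low: on the same geometries ωB97M-V/def2-TZVP gives 27.8 kcal/mol.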